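`C[N:3]=[N+:5]=[N-:7].COC(=O)C[C:8]#[CH:9]`

Let me take this one bond at a time. Five atoms make up the ring in which the bonds change: N3, N5 and N7 from the azide chain, C8 and C9 from the alkyne. Here is the step as drawn: `C[N:3]=[N+:5]=[N-:7].COC(=O)C[C:8]#[CH:9]>>COC(=O)C[c:8]1[n:7][n:5][n:3](C)[cH:9]1`. The step drawn here, read from left to right, is a 1,3-dipolar cycloaddition of an azide to an alkyne.

I start with the left side. N3 carries the methyl group. N5 is bonded to both N3 and N7 and holds the positive formal charge. N7 is the terminal nitrogen and holds the negative formal charge. In the other molecule, C8 and C9 share the triple bond. C9 is the terminal carbon and bears one hydrogen. C8 bears the methylene group, and that methylene group leads on to the ester group.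

Now the right side. N3 is bonded to C9 and N7 is bonded to C8, so the chain and the triple bond have closed into one ring of three nitrogens and two carbons. Two bonds form: N3-C9 and N7-C8. Nothing breaks in the drawing. The methyl group stays on N3, the side chain with the ester group stays on C8, and the hydrogen stays on C9. N3-N5, N5-N7 and C9-C8 remain as links of the new ring.

That settles what the structures tell me. I fix my terms before any number. Unless the sentence names something else, read every energy as electronic energy at B3LYP-D3(BJ)/def2-SVP in the gas phase and every barrier as measured from the complex of the two partners. By bond order is meant the Wiberg bond order in the IAO basis.

Where does the transition state lie? The transition state lies at 30% of the stretch of the path in which the bonds change. I turn to N3-C9 and N7-C8 there. 30% of the way along the stretch of the path in which the bonds change, the electronic energy at B3LYP-D3(BJ)/def2-SVP in the gas phase lies 18.8 kcal/mol above the complex of the two partners; N3-C9 measures 2.18 Å (bond order 0.28), N7-C8 measures 2.22 Å (0.28). In the calculation, the climb to the transition state comes out as a barrier of 18.8 kcal/mol at B3LYP-D3(BJ)/def2-SVP in the gas phase, in electronic energy, above the complex of the two partners. Right beside it stands a barrier of 22.6 kcal/mol at ωB97M-V/def2-TZVP//B3LYP-D3(BJ)/def2-SVP in the gas phase, in electronic energy, above the complex of the two partners.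

How far have the bond changes come at the transition state? Judged by how far the bond changes have come at the transition state, 21% on average (under 40% early, over 60% late), the transition state is early; the per cent of the stretch says where it lies on the way, which is another measure. Which of the two new bonds has come further there? At the transition state, N3-C9 and N7-C8 are about equally far along. And along the path, do N3-C9 and N7-C8 change together or one after the other? Along the path N3-C9 and N7-C8 change together. I check each new bond on its own. N3-C9 is half changed at 54% of the stretch of the path in which the bonds change; N7-C8 is half changed at 56% of that stretch.

I stay with N3-C9 and N7-C8 and move on along the path. 97% of the way along the stretch of the path in which the bonds change, the electronic energy at B3LYP-D3(BJ)/def2-SVP in the gas phase lies 52.0 kcal/mol below the complex of the two partners; N3-C9 measures 1.45 Å (bond order 1.18), N7-C8 measures 1.43 Å (1.24). At 97% of that stretch the path is not yet at its end: the energy there lies 20.0 kcal/mol above the minimum at the product end of the path. The calculation gives a -72.0 kcal/mol reaction energy at B3LYP-D3(BJ)/def2-SVP in the gas phase, in electronic energy, between the minima at the two ends of the path.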